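The step as drawn is `COC(=O)[c:2]1c(=O)o[cH:3][cH:9][cH:8]1.O=C[CH:1]=[CH2:7]>>COC(=O)[C@@:2]12C(=O)O[C@@H:3]([CH:9]=[CH:8]1)[C@H:1](C=O)[CH2:7]2`. The step drawn here, read from left to right, is a Diels-Alder reaction of a 2-pyrone with an alkene.

The pyrone is a six-membered ring of five carbons and one oxygen. Its carbon C2 carries a methyl ester group and stands next to the lactone carbonyl carbon, with two carbonyl carbons among its neighbours. C3 carries one hydrogen and is bonded directly to the ring oxygen. C8 and C9, each with one hydrogen, link C2 and C3 along the remaining side of the ring. The partner on the same side of the arrow is acrolein: C1 carries the formyl group and one hydrogen, and C7 is the methylene end of its carbon-carbon double bond.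

The product side holds one molecule, a bicycle with C2 and C3 as bridgeheads. Three bridges of two atoms each join them: the lactone carbonyl carbon with the ring oxygen, C8-C9, and C7-C1. Two bonds form, C2-C7 and C3-C1, and none breaks. C7-C1 drops to a single bond. C2-C8 and C9-C3 each drop to a single bond too, and C8-C9 rises to a double bond. C2 now has four carbon neighbours, C7 among them. The formyl-bearing C1 is bonded to the oxygen-bearing C3, and the methylene carbon C7 to the ester-bearing C2. The product is drawn with a defined configuration at C2, C3 and C1.

The comparison is of electronic energies in the gas phase; by reaction energy is meant the difference between the separate, relaxed molecules of the two sides; the geometries come from B3LYP-D3(BJ)/def2-SVP and stay the same at both levels. For this step the calculation gives a reaction energy of -24.9 kcal/mol at M06-2X/def2-TZVP and of -28.9 kcal/mol at ωB97M-V/def2-TZVP; the shift is -4.0 kcal/mol. Within the class, over 317 counted steps, the shift has a median of -4.1 kcal/mol, eight of ten from -4.7 kcal/mol to -3.5 kcal/mol; this step is among those counted and lies inside that span. Given a further step of the class, the estimate of the reaction energy at ωB97M-V/def2-TZVP is the value at M06-2X/def2-TZVP less 4.1 kcal/mol, with a margin of 0.6 kcal/mol, as far as that span reaches from the median; the margin tells how well the one level can stand in for the other in this class, not how accurate either is. This step by the rule: -24.9 kcal/mol less 4.1 kcal/mol comes to -29.0 kcal/mol, against -28.9 kcal/mol at ωB97M-V/def2-TZVP, a gap of 0.1 kcal/mol, inside the margin.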